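Student: In `C=C(NN)OCC`, how does the ethyl group get from oxygen to nitrogen, and where along the way does the ketene come off?

Start with what is drawn. In `C=[C:4]([O:2][CH2:3]C)[NH:8]N` the carbon C4 carries three things: a terminal methylene group through a double bond, the ether oxygen O2, and the nitrogen N8. O2 bears the ethyl group through its methylene carbon C3, which has a methyl group on its other side. N8 has one hydrogen and a neighbouring amino nitrogen. The products are `C[CH2:3][NH:8]N` and `C=[C:4]=[O:2]`. To get there, C3-N8 forms, C3-O2 breaks, N8-C4 breaks, and C4-O2 rises to a double bond. The reacting atoms N8, C4, O2 and C3 form a ring of four atoms at the transition state.

What would one expect from the structures alone? The forecaster pictured the step as a displacement at the saturated carbon C3 within the molecule, with N8 expected to attack while O2 leaves. It reasoned that attack at such a carbon inside so small a ring should be poor, so the barrier should be high. The forecaster thought that the stretching ether bond would let the oxygen strengthen the coming carbonyl, and that the ethyl carbon would take on cationic character supported by its methyl group. The forecaster concluded that C3-O2 would change before C3-N8, and it expected a central transition state. The forecaster argued that N8-C4 would have no cause to break until N8 had received the ethyl group, so the path should run in two stages, alkyl transfer and then release of ketene.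

Now walk the path. Two conventions come at the outset: bond orders are Wiberg bond orders in the IAO basis and charges are IAO charges, and unless something else is named, an energy here is an electronic energy at B3LYP-D3(BJ)/def2-SVP in the gas phase, and a barrier is counted from the minimum at the reactant end of the path.

Look at the ethyl carbon between its two partners, near the top of the climb: at 25% of the stretch of the path in which the bonds change the electronic energy at B3LYP-D3(BJ)/def2-SVP in the gas phase is 64.3 kcal/mol above the minimum at the reactant end of the path, with C3-N8 at 2.28 Å (bond order 0.28), C3-O2 at 2.11 Å (0.41), N8-C4 at 1.45 Å (0.96). As for the saddle point itself, the transition state lies at 28% of the stretch of the path in which the bonds change. On its position: the blind forecast that the transition state would be central does not hold: judged by how far the bond changes have come, the transition state is early.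

How high is the top? The path's own summit corresponds to a barrier in electronic energy above the minimum at the reactant end of the path at B3LYP-D3(BJ)/def2-SVP in the gas phase that comes to 65.0 kcal/mol. A single-point energy on the same geometries yields a barrier in electronic energy above the minimum at the reactant end of the path at ωB97M-V/def2-TZVP//B3LYP-D3(BJ)/def2-SVP in the gas phase that comes to 70.7 kcal/mol. The blind forecast of 50.0 kcal/mol for the barrier in electronic energy above the minimum at the reactant end of the path at B3LYP-D3(BJ)/def2-SVP in the gas phase was 15.0 kcal/mol too low.

Next, the sequence of the three bonds. For the ether bond and the bond that frees the ketene, along the path C3-O2 changes before N8-C4. Regarding the new bond to nitrogen, along the path N8-C4 lags behind C3-N8. Between the two bonds at C3, the blind forecast that C3-O2 would change before C3-N8 along the path has the numbers leaning its way: they put C3-O2 ahead near the top of the climb, though not by enough on every measure for a firm call.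

Does the path pause between the transfer and the release? The forecast that the path would run in two stages does not hold: the path has a single stage.

Finally, look at the link from N8 to C4 at the product end, where the two fragments are separating: at 99% of the stretch of the path in which the bonds change the electronic energy at B3LYP-D3(BJ)/def2-SVP in the gas phase is 12.1 kcal/mol above the minimum at the reactant end of the path, with C3-N8 at 1.47 Å (bond order 0.99), C3-O2 at 2.94 Å (0.00), N8-C4 at 2.26 Å (0.19).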